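`O=C1CC[N+:4](=[CH2:9])[N-:8]1.COC[C:3]#[CH:6]>>COC[C:3]1=[CH:6][CH2:9][N:4]2CCC(=O)[N:8]21`

`O=C1CC[N+:4](=[CH2:9])[N-:8]1.C1CC1[C:3]#[CH:6]>>O=C1CC[N:4]2[CH2:9][CH:6]=[C:3](C3CC3)[N:8]12`

The pair shown is made of two reactions of a single class: each time, from left to right as drawn, a 1,3-dipolar cycloaddition of an azomethine imine to an alkyne.

The single change between the two drawings is the group on C3 of the alkyne: a methoxymethyl group in the methoxymethyl member, a cyclopropyl ring in the cyclopropyl member. On the left-hand side of each reaction stand two molecules. One is the same azomethine imine in both, a five-membered ring holding a carbonyl group, with a positive charge on N4, a negative charge on N8, and a methylene carbon, C9, double-bonded to N4. The other is a terminal alkyne with a triple bond between C3 and C6, and C6 carries hydrogen. On the right-hand side stands one neutral bicyclic molecule, in which a new five-membered ring of N4, C9, C6, C3 and N8 shares N4 and N8 with the old ring. The right-hand side has two bonds that the left-hand side lacks: C9-C6 forms and N8-C3 forms. C9-N4 drops to a single bond and C6-C3 drops to a double bond, and no bond is lost outright. The changed group sits directly on C3 on both sides: on the alkyne carbon at the left, and on the ring carbon bonded to N8 at the right.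

Neither the kind of energy nor the medium changes: each number is an electronic reaction energy in the gas phase; two reaction energies within 1.0 kcal/mol of each other are too close to call; otherwise the more negative one is named as the lower; at neither level is a structure relaxed again: reactants and products stand as optimised at B3LYP-D3(BJ)/def2-SVP; one definition serves both members: right-hand side less left-hand side, taken between the separate, relaxed molecules of the two sides.

The reaction energies at M06-2X/def2-TZVP are -57.2 kcal/mol (the methoxymethyl member) and -55.6 kcal/mol (the cyclopropyl member): a difference of 1.6 kcal/mol, and the methoxymethyl member lies lower.

At ωB97M-V/def2-TZVP, -60.5 kcal/mol is computed as the reaction energy of the methoxymethyl member, -58.9 kcal/mol as that of the cyclopropyl member, so that the methoxymethyl member lies 1.6 kcal/mol lower.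

Subtracting the methoxymethyl member's reaction energy from the cyclopropyl member's gives the energy of a formal exchange: the cyclopropyl member's reaction forwards, the methoxymethyl member's backwards.

The shifts from M06-2X/def2-TZVP to ωB97M-V/def2-TZVP are -3.3 kcal/mol (the methoxymethyl member) and -3.3 kcal/mol (the cyclopropyl member): the difference stays at +1.6 kcal/mol, the same to the tenth.

In this class, where 263 pairs of 257 reactions are counted, a pair's difference changes by a median of 0.3 kcal/mol, against 3.2 kcal/mol for a reaction energy alone, both as sizes; in eight pairs out of ten the change is 0.6 kcal/mol or less; a lower member is named at M06-2X/def2-TZVP in 212 pairs; at ωB97M-V/def2-TZVP that member stays lower in 202, gives way in none, and the call is too close in 10; this pair was itself counted for the class.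

For a pair of the class that was not counted, take the difference as it stands at M06-2X/def2-TZVP and use that value at ωB97M-V/def2-TZVP: eight pairs out of ten stay within 0.6 kcal/mol; of the 212 ranked pairs the ranking survives in 202; a difference changes by 0.3 kcal/mol in the median, a reaction energy on its own shifts by 3.2 kcal/mol: at least twice as much; what is measured is the change of level, not the error of either level.

The rule holds exactly here: the difference is the same to the tenth at both settings; the ranking is the same both times: the methoxymethyl member lies lower at M06-2X/def2-TZVP and at ωB97M-V/def2-TZVP.

How often such an estimate holds was counted on some computed cases of the class; for further cases it may hold less often.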